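Let us start with what stands on the board. The dipole `COC(=O)[CH:7]=[N+:2]=[N-:6]` carries a methyl ester group on C7, and C7 is joined to N2, which is joined to the terminal N6. The alkyne `N#C[C:3]#[C:8]C#N` has a cyano group on C3 and another on C8. In the product `COC(=O)[C@@H:7]1[N:2]=[N:6][C:8](C#N)=[C:3]1C#N` C7-C3 forms and N6-C8 forms, so a ring of five atoms closes, with the ester still on C7 and the two cyano groups on neighbouring ring carbons. At the saddle point the reacting atoms form a ring of five atoms, with the ester carbonyl group s-cis to the C7-N2 double bond.

What would one say with no computer at hand? The forecaster reasoned that the dipole, ester and all, should still give electron density from its carbon end. It thought that the two cyano groups should make the alkyne a strong taker of that density. The forecaster concluded that the climb should be easier than with a plain alkyne. For the reaction energy, the forecaster argued that two pi bonds would be traded for two sigma bonds, and it expected the ring to keep a conjugated dicyanoalkene and an azo link. It therefore expected a large release of energy.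

Now we need a convention: unless something else is named, an energy here is an electronic energy at ωB97M-V/def2-TZVP on geometries from B3LYP-D3(BJ)/def2-SVP in the gas phase, and a barrier is counted from the separated molecules. For the climb to the saddle point the calculation gives a barrier in electronic energy above the separated molecules at ωB97M-V/def2-TZVP//B3LYP-D3(BJ)/def2-SVP in the gas phase that comes to 13.8 kcal/mol. On that height, the blind forecast of 12.0 kcal/mol for the barrier in electronic energy above the separated molecules at ωB97M-V/def2-TZVP//B3LYP-D3(BJ)/def2-SVP in the gas phase came out 1.8 kcal/mol too low, which counts as a hit. Across the whole step we find a -46.3 kcal/mol reaction energy in electronic energy between the separate, relaxed molecules of the two sides at ωB97M-V/def2-TZVP//B3LYP-D3(BJ)/def2-SVP in the gas phase. The blind forecast of -52.0 kcal/mol for the reaction energy in electronic energy between the separate, relaxed molecules of the two sides at ωB97M-V/def2-TZVP//B3LYP-D3(BJ)/def2-SVP in the gas phase came out 5.7 kcal/mol too low.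

The same saddle point can be quoted in other ways, and we go through the levels next: with the saddle point and the minima on both sides kept as optimised at B3LYP-D3(BJ)/def2-SVP, the barrier in electronic energy above the separated molecules in the gas phase comes to 11.2 kcal/mol at B3LYP-D3(BJ)/def2-SVP, 13.5 kcal/mol at B3LYP-D3(BJ)/def2-TZVP, 15.7 kcal/mol at M06-2X/def2-TZVP and 13.8 kcal/mol at ωB97M-V/def2-TZVP. Against the geometry's own level we note two shifts. In electronic energy in the gas phase, the change from B3LYP-D3(BJ)/def2-SVP to B3LYP-D3(BJ)/def2-TZVP//B3LYP-D3(BJ)/def2-SVP raises the barrier, counted from the separated molecules, by 2.3 kcal/mol. In electronic energy in the gas phase, the change from B3LYP-D3(BJ)/def2-SVP to M06-2X/def2-TZVP//B3LYP-D3(BJ)/def2-SVP raises the barrier, counted from the separated molecules, by 4.5 kcal/mol.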